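Let us look at what sits around the reacting atoms in `C/[C:6](CC#N)=[S+:5]\[O-:9].FC(F)(F)[C:8]#[CH:2]>>C[C@@:6]1(CC#N)[S:5][O:9][C:8](C(F)(F)F)=[CH:2]1`. On the sulfine, C6 carries a methyl group and a cyanomethyl group. C6 is double-bonded to S5, which bears the positive formal charge, and O9 on sulfur bears the negative one. On the alkyne, C8 carries the trifluoromethyl group and C2 carries the lone hydrogen. We join the ends of the two molecules on the board: C6-C2 forms and O9-C8 forms. The product has a five-membered ring, built from C6, S5, O9, C8 and C2. In the same step C6-S5 drops to a single bond and C2-C8 drops to a double bond.

The step drawn here, read from left to right, is a 1,3-dipolar cycloaddition of a sulfine (a thiocarbonyl oxide) to an alkyne.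

What could we say before any calculation? The forecaster reasoned that the trifluoromethyl group would make the alkyne electron-poor. It expected the cyano group to draw a little electron density from C6 and to raise the barrier, and it expected the electron-poor alkyne to compensate. The forecaster reasoned that two new sigma bonds would outweigh the alkyne triple bond and the carbon-sulfur pi bond given up. It concluded that the overall reaction should run downhill.

So how high is the climb? We first agree on our terms: what follows is electronic energy at ωB97M-V/def2-TZVP on geometries from B3LYP-D3(BJ)/def2-SVP in the gas phase wherever nothing else is named, with each barrier counted from the separated molecules. For this saddle point the calculation has a 21.9 kcal/mol barrier in electronic energy above the separated molecules at ωB97M-V/def2-TZVP//B3LYP-D3(BJ)/def2-SVP in the gas phase. On the height of the climb, the blind forecast of 17.0 kcal/mol for the barrier in electronic energy above the separated molecules at ωB97M-V/def2-TZVP//B3LYP-D3(BJ)/def2-SVP in the gas phase lies 4.9 kcal/mol under the calculated value.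

Now we hold the structures still and change the method on the board. Keeping the structures of the saddle point and of the minima on both sides as B3LYP-D3(BJ)/def2-SVP gave them, the barrier in electronic energy above the separated molecules in the gas phase is 12.7 kcal/mol at B3LYP-D3(BJ)/def2-SVP, 20.1 kcal/mol at B3LYP/6-31G(d), 25.3 kcal/mol at ωB97X-D/def2-TZVP and 21.9 kcal/mol at ωB97M-V/def2-TZVP. Two of these we take one at a time. Going from B3LYP-D3(BJ)/def2-SVP to B3LYP/6-31G(d)//B3LYP-D3(BJ)/def2-SVP, in electronic energy in the gas phase, raises the barrier, counted from the separated molecules, by 7.4 kcal/mol. Likewise, going from B3LYP-D3(BJ)/def2-SVP to ωB97X-D/def2-TZVP//B3LYP-D3(BJ)/def2-SVP, in electronic energy in the gas phase, raises the barrier, counted from the separated molecules, by 12.6 kcal/mol.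

Last on this side of the board come the continuum media. Going from the gas phase to a conductor-like polarizable continuum model of acetonitrile at B3LYP-D3(BJ)/def2-SVP, in electronic energy, raises the barrier, counted from the separated molecules, by 1.6 kcal/mol. We try the second description of acetonitrile next. Here, going from the gas phase to the SMD (solvation model based on density) continuum model of acetonitrile at B3LYP-D3(BJ)/def2-SVP, in electronic energy, moves the barrier, counted from the separated molecules, by 0.8 kcal/mol, which counts as about the same. For the other solvent, going from the gas phase to the SMD (solvation model based on density) continuum model of toluene at B3LYP-D3(BJ)/def2-SVP, in electronic energy, moves the barrier, counted from the separated molecules, by 0.9 kcal/mol, which counts as about the same.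

Where does the step lead? It leads to the closed ring, and we write down what that is worth.

The path has a reaction energy of -50.0 kcal/mol in electronic energy between the minima at the two ends of the path at ωB97M-V/def2-TZVP//B3LYP-D3(BJ)/def2-SVP in the gas phase.

Our starting method has a reaction energy of -58.4 kcal/mol in electronic energy between the minima at the two ends of the path at B3LYP-D3(BJ)/def2-SVP in the gas phase.

The free molecules have a reaction energy of -54.3 kcal/mol in electronic energy between the separate, relaxed molecules of the two sides at ωB97M-V/def2-TZVP//B3LYP-D3(BJ)/def2-SVP in the gas phase.

The blind forecast of -42.0 kcal/mol for the reaction energy in electronic energy between the separate, relaxed molecules of the two sides at ωB97M-V/def2-TZVP//B3LYP-D3(BJ)/def2-SVP in the gas phase lies 12.3 kcal/mol over the calculated value.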